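`[CH:2]#[N+:9][NH-:6].COC[C:7]#[CH:5]`

Two bonds have to be made: C2-C5 forms and N6-C7 forms. No bond of the drawn structures breaks outright. The partners are `[CH:2]#[N+:9][NH-:6]` and `COC[C:7]#[CH:5]`, and what they give is `COC[c:7]1[nH:6][n:9][cH:2][cH:5]1`.

What can be read off the drawings? In the three-atom partner, C2 is a terminal carbon with one hydrogen, N9 sits in the middle with a formal positive charge, and N6 is the other terminus, carrying one hydrogen and a formal negative charge. In the alkyne, C5 is the terminal carbon with its hydrogen, and C7 carries the methoxymethyl group. C2 joins C5 and N6 joins C7, so a ring closes. The product ring holds five atoms: C7, N6, N9, C2 and C5. The methoxymethyl group ends up on the ring carbon next to the nitrogen that bears the hydrogen.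

What happens to the old multiple bonds? C2-N9 is drawn triple in the reactant, and C5-C7 is drawn triple as well; in the product both are ring bonds of the five-membered heterocycle. The reacting atoms at the saddle point form a ring of five atoms, the same five that make up the product ring.

Three things remain open. Where on the path does the transition state lie? How high is it? And where do the two new bonds stand, in length and in bond order, at the top and at the product end?

Some conventions are needed for what comes next. For everything said about bonding, the bond orders are of Wiberg's kind, in the IAO basis and the charges are IAO charges. For everything said about height, energies are given in electronic energy at B3LYP-D3(BJ)/def2-SVP in the gas phase, unless something else is named, and a barrier is counted from the complex of the two partners.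

Does the path pass through any resting place between the two ends? By the computed profile, the path has a single stage.

Where is the top? Along that profile, the transition state lies at 19% of the stretch of the path in which the bonds change. Judged by how far the bond changes have come, the transition state is early.

What do the two contacts between the partners look like at this place? There are two distances to look at, the carbon-carbon one and the nitrogen-carbon one, each with its bond order: 19% into the stretch of the path in which the bonds change, the electronic energy at B3LYP-D3(BJ)/def2-SVP in the gas phase stands at 8.3 kcal/mol above the complex of the two partners; C2-C5 is 2.30 Å long (bond order 0.24), N6-C7 is 2.47 Å long (0.17).

How high is the climb, then? The path's own level yields a barrier in electronic energy above the complex of the two partners at B3LYP-D3(BJ)/def2-SVP in the gas phase that comes to 8.3 kcal/mol. A single-point energy on the same geometries returns a barrier in electronic energy above the complex of the two partners at ωB97M-V/def2-TZVP//B3LYP-D3(BJ)/def2-SVP in the gas phase that comes to 10.4 kcal/mol.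

How does each new bond proceed beyond the top? For the carbon-carbon contact, C2-C5 reaches half of its change at 44% of the stretch of the path in which the bonds change. For the nitrogen-carbon contact, N6-C7 reaches half of its change at 55% of that stretch.

What is left to inspect is the product end, where the ring is closed. The things to look at are again the two new bonds, and the energy relative to the starting complex: 99% into the stretch of the path in which the bonds change, the electronic energy at B3LYP-D3(BJ)/def2-SVP in the gas phase stands at 92.5 kcal/mol below the complex of the two partners; C2-C5 is 1.44 Å long (bond order 1.28), N6-C7 is 1.43 Å long (1.19).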